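Look at the reaction as drawn, `c1ccc([C:2]#[N+:7][CH2-:8])cc1.FC[C:6]#[CH:1]>>FC[C:6]1=[CH:1][C:2](c2ccccc2)=[N:7][CH2:8]1`, and ask what sits on the atoms that react. C2 carries a phenyl ring and is joined to N7, and N7 is joined to the methylene end, C8. On the alkyne, C1 bears a hydrogen and C6 bears the fluoromethyl group. Two bonds form, C2-C1 and C8-C6, and the product `FC[C:6]1=[CH:1][C:2](c2ccccc2)=[N:7][CH2:8]1` holds a five-membered ring of C1, C2, N7, C8 and C6. As drawn, from left to right, this step is a 1,3-dipolar cycloaddition of a nitrile ylide to an alkyne.

The saddle point and the minima on both sides were optimised at B3LYP-D3(BJ)/def2-SVP, and every other level is a single point on those geometries. What has to be known? How high does the saddle point stand, how far does that number differ from level to level, and what happens to the reaction energy? Any energy needs a frame. Here that frame is the setting, unless another is named: electronic energy, B3LYP-D3(BJ)/def2-SVP, the gas phase, with a barrier measured from the separated molecules.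

What does the level of the geometry itself report? The optimised structures give a barrier that comes to 2.6 kcal/mol in electronic energy above the separated molecules at B3LYP-D3(BJ)/def2-SVP in the gas phase. For the two sides of the step, the calculation has a reaction energy that comes to -96.1 kcal/mol in electronic energy between the separate, relaxed molecules of the two sides at B3LYP-D3(BJ)/def2-SVP in the gas phase.

Can one level be trusted to speak for the rest? Take ωB97X-D/def2-SVP. The saddle point now carries a barrier that comes to 5.2 kcal/mol in electronic energy above the separated molecules at ωB97X-D/def2-SVP//B3LYP-D3(BJ)/def2-SVP in the gas phase. The balance between the two sides is a reaction energy that comes to -103.8 kcal/mol in electronic energy between the separate, relaxed molecules of the two sides at ωB97X-D/def2-SVP//B3LYP-D3(BJ)/def2-SVP in the gas phase. In electronic energy in the gas phase, the change from B3LYP-D3(BJ)/def2-SVP to ωB97X-D/def2-SVP//B3LYP-D3(BJ)/def2-SVP raises the barrier, counted from the separated molecules, by 2.6 kcal/mol.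

What of ωB97X-D/def2-TZVP? On the same structures there is a barrier that comes to 6.5 kcal/mol in electronic energy above the separated molecules at ωB97X-D/def2-TZVP//B3LYP-D3(BJ)/def2-SVP in the gas phase. The two sides stand at a reaction energy that comes to -98.0 kcal/mol in electronic energy between the separate, relaxed molecules of the two sides at ωB97X-D/def2-TZVP//B3LYP-D3(BJ)/def2-SVP in the gas phase. In electronic energy in the gas phase, the change from B3LYP-D3(BJ)/def2-SVP to ωB97X-D/def2-TZVP//B3LYP-D3(BJ)/def2-SVP raises the barrier, counted from the separated molecules, by 3.9 kcal/mol.

The question stays open for M06-2X/def2-TZVP. Its single point yields a barrier that comes to 5.8 kcal/mol in electronic energy above the separated molecules at M06-2X/def2-TZVP//B3LYP-D3(BJ)/def2-SVP in the gas phase. Between reactants and product lies a reaction energy that comes to -94.3 kcal/mol in electronic energy between the separate, relaxed molecules of the two sides at M06-2X/def2-TZVP//B3LYP-D3(BJ)/def2-SVP in the gas phase. In electronic energy in the gas phase, the change from B3LYP-D3(BJ)/def2-SVP to M06-2X/def2-TZVP//B3LYP-D3(BJ)/def2-SVP raises the barrier, counted from the separated molecules, by 3.2 kcal/mol.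

And PBE0-D3(BJ)/def2-TZVP? The saddle point shows a barrier that comes to 2.7 kcal/mol in electronic energy above the separated molecules at PBE0-D3(BJ)/def2-TZVP//B3LYP-D3(BJ)/def2-SVP in the gas phase. The whole step carries a reaction energy that comes to -102.2 kcal/mol in electronic energy between the separate, relaxed molecules of the two sides at PBE0-D3(BJ)/def2-TZVP//B3LYP-D3(BJ)/def2-SVP in the gas phase. In electronic energy in the gas phase, the change from B3LYP-D3(BJ)/def2-SVP to PBE0-D3(BJ)/def2-TZVP//B3LYP-D3(BJ)/def2-SVP moves the barrier, counted from the separated molecules, by 0.1 kcal/mol: the two values count as about the same.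

One level remains to be asked, ωB97M-V/def2-TZVP. The calculation arrives at a barrier that comes to 5.6 kcal/mol in electronic energy above the separated molecules at ωB97M-V/def2-TZVP//B3LYP-D3(BJ)/def2-SVP in the gas phase. For the step as a whole there stands a reaction energy that comes to -98.7 kcal/mol in electronic energy between the separate, relaxed molecules of the two sides at ωB97M-V/def2-TZVP//B3LYP-D3(BJ)/def2-SVP in the gas phase. In electronic energy in the gas phase, the change from B3LYP-D3(BJ)/def2-SVP to ωB97M-V/def2-TZVP//B3LYP-D3(BJ)/def2-SVP raises the barrier, counted from the separated molecules, by 3.0 kcal/mol.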